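`C[c:1]1[cH:6][n:5][n:3](O)[c:9]1N`

Question: how high is the barrier for closing the C9-N5 bond across the five-membered ring of `C[c:1]1[cH:6][n:5][n:3](O)[c:9]1N`, and what does the transition state look like?

The forecaster could see the two drawn structures, the list of bonds that change, and the method to be used. It could see no energy, no distance and no bond order from the calculation.

The structures themselves say this. The reactant is a five-membered ring built from C1, C6, N5, N3 and C9. C1 carries a methyl group, N3 a hydroxyl group and C9 an amino group. In the product `C[C:1]1=[CH:6][N:5]2[N:3](O)[C:9]12N` the bond C9-N5 forms across the ring. That gives a three-membered ring of C9, N5 and N3 joined to a four-membered ring of C1, C6, N5 and C9. No bond of the drawn skeleton is cut. The whole step reads `C[c:1]1[cH:6][n:5][n:3](O)[c:9]1N>>C[C:1]1=[CH:6][N:5]2[C:9]1(N)[N:3]2O`.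

From this the forecaster reasoned that the ring's cyclic delocalization would have to be given up to pay for one new sigma bond. It reasoned further that the small fused rings of the product would be costly to build. The forecaster thought that the amino group on C9 would help the reactant rather than the product, and that the hydroxyl group on N3 would change nothing essential. The methyl group on C1 was thought to be a spectator. The forecaster concluded that the closure would be strongly uphill, and that only a small reverse barrier would remain. On these two counts it expected a high forward barrier. For the geometry the forecaster argued that such an uphill closure should have a transition state close to the product. It therefore expected C9 and N5 to have come past the midpoint of their approach at the saddle point.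

Now the calculation, beginning with the saddle point itself. It is a genuine one, with a single imaginary frequency of 587i cm-1, and along the path the bonds change in one stage. For the new bond the calculation gives a C9-N5 distance of 1.86 Å at the transition state, against a C9-N5 distance of 1.49 Å at the product end of the path. On this distance: the blind forecast of 1.80 Å for C9-N5 at the transition state came out 0.06 Å too short, which counts as a hit.

The next question is how the electrons are spread at that geometry. Here by bond order is meant the Wiberg bond order in the IAO basis, by charge the IAO charge, at B3LYP-D3(BJ)/def2-SVP. The calculation finds C9-N5 with a bond order of 0.43 at the transition state. Around the ring it finds C9-C1 with a bond order of 0.96, C1-C6 with a bond order of 1.67 and C6-N5 with a bond order of 1.17. The edge of the three-membered ring appears as N3-N5 with a bond order of 0.75. The two atoms that join also change in charge. On the carbon the calculation gives 0.16 e on C9 at the reactant end of the path and 0.35 e on C9 at the transition state. On the nitrogen it gives -0.27 e on N5 at the reactant end of the path and -0.42 e on N5 at the transition state. Counted as progress, C9-N5 stands at 40% of its change in bond order. On the position of the saddle point along the path: the blind forecast that the transition state would be late does not hold: this is an early transition state.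

What remains is the energy. As a convention, energies are given in electronic energy at M06-2X/def2-TZVP//B3LYP-D3(BJ)/def2-SVP in the gas phase, unless something else is named, and a barrier is counted from the minimum at the reactant end of the path. For the closure as a whole the calculation gives a reaction energy in electronic energy between the minima at the two ends of the path at M06-2X/def2-TZVP//B3LYP-D3(BJ)/def2-SVP in the gas phase that comes to 66.1 kcal/mol. For the climb to the saddle point it gives a barrier of 79.4 kcal/mol in electronic energy above the minimum at the reactant end of the path at M06-2X/def2-TZVP//B3LYP-D3(BJ)/def2-SVP in the gas phase. On this height: the blind forecast of 68.0 kcal/mol for the barrier in electronic energy above the minimum at the reactant end of the path at M06-2X/def2-TZVP//B3LYP-D3(BJ)/def2-SVP in the gas phase came out 11.4 kcal/mol too low.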